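Which bonds have to be made and broken in `[CH:8]#[N+:1][CH2-:5].C/[CH:3]=[N:6]/c1ccccc1>>C[C@H:3]1[CH:8]=[N:1][CH2:5][N:6]1c1ccccc1`? Two bonds form, C8-C3 and C5-N6, and C3-N6 drops to a single bond. As drawn, from left to right, this step is a 1,3-dipolar cycloaddition of a nitrile ylide to an imine.

What does the ylide bring to these bonds? Its terminal carbon, C8, carries one hydrogen and is triply bonded to N1, which bears the formal positive charge. On its other side N1 is joined to C5, a methylene end with the formal negative charge.

What does the imine bring? Its carbon, C3, carries a methyl group and a hydrogen and is doubly bonded to N6, and N6 bears a phenyl group.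

What is new in the product? A five-membered ring of C3, C8, N1, C5 and N6 has closed, and it carries no formal charge. C8 now has a double bond to N1, and C5 is a ring methylene between N1 and N6. C3 is a stereocentre, drawn in one configuration, and N6 is an amine nitrogen bonded to C3, C5 and the phenyl group.

Electronic energies in the gas phase, barriers from the separated molecules; both levels on geometries from B3LYP-D3(BJ)/def2-SVP. -0.2 kcal/mol: by so much this step's barrier moves from M06-2X/def2-TZVP, 4.8 kcal/mol, to ωB97M-V/def2-TZVP, 4.6 kcal/mol. In its class 31 steps are computed alike, median move -0.4 kcal/mol; eight of ten of those steps lie between -0.6 kcal/mol and -0.1 kcal/mol: this step lies inside that span. For a next step computed alike, put the ωB97M-V/def2-TZVP barrier at the M06-2X/def2-TZVP barrier plus the class's median, allowance 0.3 kcal/mol: among the steps counted the allowance covered eight of ten or more. Taken as it is, this step's barrier at M06-2X/def2-TZVP misses the one at ωB97M-V/def2-TZVP by 0.2 kcal/mol; after the median is added the sum, 4.4 kcal/mol, stands 0.2 kcal/mol away, within the allowance. This step is one of the 31 steps counted.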